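What does "the barrier" of the step `C[C@@H:5]1[CH:3]=[C:2](c2ccccc2F)[CH2:8][C:4]1=[O:9]>>C/[CH:5]=[CH:3]/[C:2](c1ccccc1F)=[CH2:8].[C-:4]#[O+:9]` amount to, and from what is it counted?

Two bonds have to break, C5-C4 and C8-C4, and both belong to C4, which leaves with O9 as carbon monoxide. No bond forms between atoms that were apart. The other changes are changes of order. C5-C3 rises to a double bond and C2-C8 rises to a double bond, while C3-C2 drops to a single bond. C4-O9 goes from the double bond drawn in the ketone to the triple bond drawn in the product.

The reactant is a five-membered ring carrying a methyl group and a fluorophenyl group. On this ring, C5 bears the methyl group, C2 bears the fluorophenyl group, and C4 stands between C5 and C8. With C4 gone, the four atoms C5, C3, C2 and C8 remain as an open chain with a double bond at each end. The step drawn here, read from left to right, is a cheletropic loss of carbon monoxide from a cyclic ketone to a diene.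

Three questions are open. How high does the saddle point of this change lie? From which structure is that height counted? How far does the figure move with the level of theory?

For the numbers, the level is ωB97M-V/def2-TZVP//B3LYP-D3(BJ)/def2-SVP in the gas phase and the energies are given in electronic energy, unless something else is named; a barrier is counted from the reactant at its lowest located minimum. The calculation finds a barrier of 55.6 kcal/mol in electronic energy above the reactant at its lowest located minimum at ωB97M-V/def2-TZVP//B3LYP-D3(BJ)/def2-SVP in the gas phase.

The path has a minimum at its reactant end, and this minimum is a starting point of its own. From it, the computed value is a barrier of 55.6 kcal/mol in electronic energy above the minimum at the reactant end of the path at ωB97M-V/def2-TZVP//B3LYP-D3(BJ)/def2-SVP in the gas phase.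

Now the level of theory, with the geometries held. Keeping the structures of the saddle point and of the minima on both sides as B3LYP-D3(BJ)/def2-SVP gave them, the barrier in electronic energy above the reactant at its lowest located minimum in the gas phase is 53.9 kcal/mol at B3LYP-D3(BJ)/def2-SVP, 51.9 kcal/mol at B3LYP-D3(BJ)/6-31G(d), 55.3 kcal/mol at M06-2X/6-31G(d), 60.4 kcal/mol at PBE0-D3(BJ)/def2-SVP and 55.6 kcal/mol at ωB97M-V/def2-TZVP.

Each of these values can be set against the one from the level that produced the geometries. Going from B3LYP-D3(BJ)/def2-SVP to B3LYP-D3(BJ)/6-31G(d)//B3LYP-D3(BJ)/def2-SVP, in electronic energy in the gas phase, lowers the barrier, counted from the reactant at its lowest located minimum, by 2.0 kcal/mol. For the next one, going from B3LYP-D3(BJ)/def2-SVP to M06-2X/6-31G(d)//B3LYP-D3(BJ)/def2-SVP, in electronic energy in the gas phase, raises the barrier, counted from the reactant at its lowest located minimum, by 1.4 kcal/mol. The third comparison concerns the same basis set as the geometries: going from B3LYP-D3(BJ)/def2-SVP to PBE0-D3(BJ)/def2-SVP//B3LYP-D3(BJ)/def2-SVP, in electronic energy in the gas phase, raises the barrier, counted from the reactant at its lowest located minimum, by 6.6 kcal/mol.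

The step ends at the diene `C=C(/C=C/C)c1ccccc1F` and carbon monoxide `[C-]#[O+]`. The path has a reaction energy in electronic energy between the minima at the two ends of the path at B3LYP-D3(BJ)/def2-SVP in the gas phase that comes to 30.4 kcal/mol. It also has a reaction energy in electronic energy between the minima at the two ends of the path at ωB97M-V/def2-TZVP//B3LYP-D3(BJ)/def2-SVP in the gas phase that comes to 25.3 kcal/mol.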